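The forecaster judged the chlorine-bearing ring a poor electrophile at its first look at the structures. The reaction as drawn is `c1(c(-c2ccc(cc2)Cn2[c:8](c(CO)nc2CCCC)[Cl:6])nccc1)C(O)=O.[NH2:7]CCC>>c1c(Cn2[c:8](c(nc2CCCC)CO)[NH2+:7]CCC)ccc(-c2ncccc2C(=O)O)c1.[Cl-:6]`. On the left, the substrate has a five-membered ring with two nitrogens. C8 in that ring carries Cl6 and stands between a ring nitrogen that bears the benzyl group and a ring carbon that bears the hydroxymethyl group. The propylamine brings N7 as a neutral amine nitrogen with a propyl chain and two hydrogens. Two bonds change: C8-N7 forms and C8-Cl6 breaks. On the right, N7 carries a formal positive charge and the chloride a formal negative one. The step is an attack by a neutral amine on a chlorine-bearing heteroaryl carbon.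

The forecaster reasoned that the imidazole ring was electron rich and that the alkylated nitrogen next to C8 donated its lone pair into the ring. It reasoned that no nitro, cyano or carbonyl group stood on the ring to hold incoming negative charge. The forecaster concluded that the weak pull of the chlorine and the ring nitrogens would offer the only help, with the pyridine-like nitrogen badly placed. The forecaster argued that the step would separate charge in the gas phase, creating an ammonium centre and a chloride ion at heavy cost. That cost should be offset only by the attraction within the ion pair. The forecaster expected all of this to weigh on the barrier. The forecaster pictured a transition state with chloride largely ionised, and C8-Cl6 should be greatly stretched. The forecaster reasoned that the ring carbon would have to pyramidalise, which should keep C8-N7 fairly advanced but somewhat longer than a finished bond.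

OrbMol v2 (a neural network potential) produced geometries and energies. The zero is the complex of the two partners, in gas-phase electronic energy. For this step the calculation shows a 42.1 kcal/mol barrier. The blind guess of 48.0 kcal/mol for the barrier lies 5.9 kcal/mol over the calculated value. Beside it stands a reaction energy of -11.3 kcal/mol, between the minima at either end, where the products remain together as an ion pair. One arrangement and conformer of the partners was followed, and a lower one is not ruled out.

Now the geometry. GFN2-xTB gave both the charges and the Wiberg bond orders. The bond to chlorine comes next. The reactant has C8-Cl6 measuring 1.71 Å at the path's start. The computed saddle point shows a C8-Cl6 bond order of 0.72 in the transition state, with C8-Cl6 measuring 1.95 Å in the transition structure. The forecast of 2.40 Å for C8-Cl6 is 0.45 Å longer than the calculated value.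

The forming bond remains. The product has C8-N7 measuring 1.44 Å at the product end of the path. The saddle point has a C8-N7 bond order of 0.51 at the transition state, with C8-N7 measuring 1.78 Å in the transition state. The guess of 1.63 Å for C8-N7 is 0.15 Å shorter than the calculated value. The potential aims to copy ωB97M-V in def2-TZVPD. To match DFT on similar steps, the energy of the saddle point was lowered by three tenths of a kcal/mol.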